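Start where nothing has changed yet and ask only what the drawings allow. One partner is `C[Si](C)(C)[N:7]=[N+:9]=[N-:8]`: a silicon atom with three methyl groups, bonded to N7, and behind N7 the chain runs through N9 to the terminal N8. N9 is drawn with a positive formal charge, N8 with a negative one. The other partner is `C1CC1[CH:6]=[CH2:2]`: a three-membered carbon ring attached to C6, which is double-bonded to the methylene carbon C2. The product is `C[Si](C)(C)[N:7]1[N:9]=[N:8][C@H:6](C2CC2)[CH2:2]1`. In it N7, N9, N8, C6 and C2 make up a five-membered ring, the silyl group still stands on N7, and the cyclopropyl group still stands on C6.

What has to happen is then a matter of bookkeeping. N7-C2 forms. N8-C6 forms. C2-C6 drops to a single bond, and N7-N9 drops to a single bond. The drawings do not tell anything beyond that, and a sceptic has several things to ask. Do the two new bonds change together or one after the other? Where on the path does the transition state lie? How high is the barrier?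

Two conventions are needed ahead of any number. On the bonds, charges are IAO charges and bond orders are Wiberg bond orders in the IAO basis. On the energies, what follows is electronic energy at B3LYP-D3(BJ)/def2-SVP in the gas phase wherever nothing else is named, with each barrier counted from the complex of the two partners.

The place to look at the outset is the pair of gaps between the nitrogen ends and the two alkene carbons. How wide are they, and what has the energy come to? In the computed path, 3% into the stretch of the path in which the bonds change, the electronic energy at B3LYP-D3(BJ)/def2-SVP in the gas phase stands at 13.8 kcal/mol above the complex of the two partners; N7-C2 is 2.48 Å long (bond order 0.06), N8-C6 is 2.60 Å long (0.05).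

Next, what has to be known is the top of the profile, with the same two contacts under watch. There, 47% into that stretch the energy stands at 25.1 kcal/mol; N7-C2 is 2.09 Å long (bond order 0.38), N8-C6 is 2.13 Å long (0.38). As for its position, the transition state comes at 47% of the stretch of the path in which the bonds change.

How much is this height to be trusted? One functional with one basis set is a model, and a second opinion on the same geometry is worth having. The path's own summit corresponds to a 25.1 kcal/mol barrier in electronic energy above the complex of the two partners at B3LYP-D3(BJ)/def2-SVP in the gas phase. A single-point evaluation on that geometry yields a 28.7 kcal/mol barrier in electronic energy above the complex of the two partners at ωB97M-V/def2-TZVP//B3LYP-D3(BJ)/def2-SVP in the gas phase.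

One question is still open, that of the sequence of the two new bonds. A single point of the path is a snapshot, and a sequence has to be judged over the whole course. Followed from the reactant end to the product end, along the path N7-C2 and N8-C6 change together.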